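I begin with what is drawn: `c1(C)c(c(c(N(C)CC#N)[c:6](=[O:3])[nH:2]1)Cc1cc(ccc1)C)CC.[OH2:4]>>C(C)c1c(c([c:6]([OH:3])[n:2]c1C)N(CC#N)C)Cc1cccc(c1)C.[OH2:4]`. On the left I see a ring of six atoms and a separate water molecule. N2 carries H2 in that ring, and C6 carries O3 as a carbonyl group. The water holds H4 on O4. On the right N2 has no hydrogen, O3 carries the former H4, and the water holds the former H2 on O4. So O3-H4 and H2-O4 form, while N2-H2 and H4-O4 break. C6-O3 falls to a single bond. The change drawn is a proton shift from a nitrogen to the oxygen of the carbonyl group beside it, with water carrying the proton.

The forecaster saw the drawings, the changing bonds, the method and the questions, but no number. The forecaster pictured a cyclic arrangement of the substrate and the water. It reasoned that the water bridge would make the step cheaper than a direct shift. The forecaster thought the two sides should lie close in energy in the gas phase. The cost was thought to come from distorting strong contacts between the partners and from separating charge. The forecaster judged that the ring alkyl groups and the amino group beside C6 should not shift the barrier much. It concluded with one value for the barrier. The forecaster expected both protons to be in flight together. It reasoned that N2-H2 should be fairly acidic and that O3 should be a good acceptor. H2 was expected to sit slightly nearer O4 than N2. The forecaster inferred one stretched length for N2-H2 and a shorter one for H2-O4.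

That is the forecast. I turn to the calculation. The energies and coordinates stem from OrbMol v2 (a neural network potential). The potential was trained to match ωB97M-V with def2-TZVPD. Every electronic energy carries a correction from a small network taught on similar steps at the potential's target DFT level. Barriers count from the partners' complex, as gas-phase electronic energy.

How high is the step? I commit to the answer: the climb comes out as a barrier of 15.1 kcal/mol. The blind forecast of 16.0 kcal/mol for the barrier lay 0.9 kcal/mol too high. The step also carries a 1.3 kcal/mol reaction energy, between the path's two minima, where the products lie together as one complex. One conformer and arrangement of the partners was followed, and a lower one may exist.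

Now I want the picture at the saddle point. Wiberg bond orders stem from GFN2-xTB. I take H2 here. I see N2-H2 with a bond order of 0.48 in the transition state, beside H2-O4 with a bond order of 0.41. Next I take H4. The same picture shows O3-H4 with a bond order of 0.46, beside H4-O4 with a bond order of 0.39. The carbonyl bond gets its own line: I find C6-O3 with a bond order of 1.30.

Now the lengths, beginning with H4. The reactant has H4-O4 of length 0.98 Å at the start of the path. The product has an O3-H4 distance of 0.98 Å at the path's end. At the transition state I read O3-H4 at 1.18 Å in the transition structure and H4-O4 at 1.26 Å at the saddle point.

I move to H2. The reactant shows N2-H2 of length 1.02 Å at the reactant end of the path. The optimised transition state has N2-H2 measuring 1.24 Å. The forecast of 1.30 Å for N2-H2 was 0.06 Å too long. One bond remains. The product shows H2-O4 of length 0.98 Å in the path's last minimum. The transition state has H2-O4 at 1.26 Å. The guess of 1.24 Å for H2-O4 proved 0.02 Å too short. The electronic energies hold no zero-point energy, while a hydrogen moves in this step.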